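`N#[C:3][O:6][CH2:5][O:7]O`

A cyano group sits on O6 and a hydroxyl oxygen sits on O7, and these two oxygens flank the methylene carbon C5, in the step drawn as `N#[C:3][O:6][CH2:5][O:7]O>>[O:6]=[CH2:5].N#[C:3][O:7]O`. Its class: steps of two public data sets, computed anew, in which bonds between the same elements form, break and change their order in the same pattern.

What does the reactant hold? Read from the nitrogen end, `N#[C:3][O:6][CH2:5][O:7]O` is an open chain: the cyano carbon C3, then O6, then C5, then O7, then a terminal hydroxyl group. O7 and the hydroxyl oxygen are joined by an oxygen-oxygen single bond, and the two make up a hydroperoxy group. No ring is drawn, and no atom bears a formal charge.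

What surrounds each reacting atom? C3 has two neighbours, the nitrogen of its triple bond and O6. O6 has two, C3 and C5. C5 has four: O6, O7 and two hydrogens. O7 has two, C5 and the hydroxyl oxygen.

Which bonds change? O6-C3 breaks and C5-O7 breaks. O7-C3 forms, and C5-O6 rises to a double bond. The carbon-nitrogen triple bond and the oxygen-oxygen bond stand as drawn on both sides.

What do the reacting atoms form on the way? At the saddle point C3, O6, C5 and O7 form a ring of four atoms.

What is new in the products? The chain has become two molecules. C5 now bears O6 as the carbonyl oxygen of formaldehyde, `C=O`, and C3 now bears O7 in `N#COO`.

Geometries from B3LYP-D3(BJ)/def2-SVP; on them electronic energies in the gas phase, barriers from the minimum at the reactant end of the path. At M06-2X/def2-TZVP this step's barrier is 75.3 kcal/mol, at ωB97M-V/def2-TZVP 72.4 kcal/mol: a move by -2.9 kcal/mol. Among the 112 steps of its class computed alike the median move is -3.6 kcal/mol; between -5.0 kcal/mol and -2.8 kcal/mol lie eight of ten: this step lies inside that span. The barrier at M06-2X/def2-TZVP with the class's median added came within 1.4 kcal/mol of the barrier at ωB97M-V/def2-TZVP in eight of ten or more of these steps: allow for as much on a next step of the class. On this step itself 75.3 kcal/mol with the median added gives 71.7 kcal/mol, 0.7 kcal/mol from the 72.4 kcal/mol at ωB97M-V/def2-TZVP: within that allowance; with nothing added the two barriers lie 2.9 kcal/mol apart; this step is one of the 112 steps counted.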